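On seeing `C[C@@H:6]1[C:1](C(F)(F)F)=[CH:9][CH2:8][S:3]1(=O)=O>>C/[CH:6]=[C:1](/C(F)(F)F)[CH:9]=[CH2:8].O=[S:3]=O`, the forecaster reasoned that both carbon-sulfur bonds should cleave at once through a single transition state. As drawn, from left to right, this step is a cheletropic loss of sulfur dioxide from a 3-sulfolene to a diene.

Reading the drawing for myself: the ring has five atoms, S3, C6, C1, C9 and C8. S3 carries its two oxygens, C6 carries the methyl group, C1 carries the trifluoromethyl group, and C8 is a bare methylene. The ring double bond sits between C1 and C9. C6-S3 and C8-S3 break, C1-C9 drops to a single bond, and C6-C1 and C9-C8 each rise to a double bond. S3 leaves with its two oxygens as sulfur dioxide.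

The forecaster reasoned that the step would cost electronic energy, so the saddle point should look like the products and sit late on the path. The methyl group on C6 should stabilise that carbon as its bond to sulfur loosens, so C6-S3 was expected to be the longer of the two breaking bonds. C8-S3, at the unsubstituted methylene, should stretch less. The forecaster judged that the trifluoromethyl group on C1 would leave the barrier close to that of the same ring without substituents. The forecaster guessed a value for the barrier and one for each of the two stretched bonds.

Now the calculation. The path runs in one stage.

The optimised ring holds a C6-S3 distance of 1.86 Å at the reactant end of the path, and the path carries that bond out to a C6-S3 distance of 2.34 Å at the transition state. The forecast of 2.50 Å for C6-S3 was 0.16 Å too long.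

On the methylene side the ring holds a C8-S3 distance of 1.84 Å at the reactant end of the path, and the path takes that bond to a C8-S3 distance of 2.40 Å at the transition state. The forecast of 2.32 Å for C8-S3 was 0.08 Å too short, which counts as a hit. C6-S3 at the transition state, 2.34 Å, is shorter than C8-S3, 2.40 Å. The forecast that C6-S3 would be the longer of the two, with C8-S3 stretching less, does not hold.

Next question: how far has each bond come? The charges are IAO charges and the bond orders are of Wiberg's kind, in the IAO basis, at B3LYP-D3(BJ)/def2-SVP. The bond order of C6-S3 at the transition state, 0.32, and that of C8-S3, 0.30, are about the same. The carbon frame shows C6-C1 with a bond order of 1.33 at the transition state, C9-C8 with a bond order of 1.42 and C1-C9 with a bond order of 1.45. C6-S3 has made 57% of its change in bond order, and C8-S3 has made 60% of its change in bond order. The two breaking bonds have made 58% of their change in bond order on average. Turning to position along the path, the blind forecast that the transition state would be late does not hold: the saddle point is central.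

Charges on the atoms of the breaking bonds are worth writing down as pairs. The sulfur centre goes from S3 with a charge of 1.90 e at the reactant end of the path to S3 with a charge of 1.50 e at the transition state. The methyl-bearing carbon goes from C6 with a charge of -0.28 e at the reactant end of the path to C6 with a charge of -0.15 e at the transition state. The methylene carbon goes from C8 with a charge of -0.44 e at the reactant end of the path to C8 with a charge of -0.31 e at the transition state.

Energies now. The level is ωB97M-V/def2-TZVP//B3LYP-D3(BJ)/def2-SVP in the gas phase and the energies are given in electronic energy, unless something else is named; a barrier is counted from the minimum at the reactant end of the path. Between the two ends of the step the calculation has a reaction energy of 12.7 kcal/mol in electronic energy between the minima at the two ends of the path at ωB97M-V/def2-TZVP//B3LYP-D3(BJ)/def2-SVP in the gas phase.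

Two continuum checks belong in these notes. Going from the gas phase to the SMD (solvation model based on density) continuum model of acetonitrile at B3LYP-D3(BJ)/def2-SVP, in electronic energy, raises the barrier, counted from the reactant at its lowest located minimum, by 1.3 kcal/mol. Going from the gas phase to the SMD (solvation model based on density) continuum model of toluene at B3LYP-D3(BJ)/def2-SVP, in electronic energy, moves the barrier, counted from the reactant at its lowest located minimum, by 0.6 kcal/mol, which counts as about the same.

The height of the climb across the functionals comes next. With the saddle point and the minima on both sides kept as optimised at B3LYP-D3(BJ)/def2-SVP, the barrier in electronic energy above the minimum at the reactant end of the path in the gas phase comes to 23.8 kcal/mol at B3LYP-D3(BJ)/def2-SVP, 32.5 kcal/mol at M06-2X/6-311+G(d,p), 31.8 kcal/mol at PBE0-D3(BJ)/def2-SVP, 33.1 kcal/mol at ωB97X-D/def2-SVP and 38.1 kcal/mol at ωB97M-V/def2-TZVP. The blind forecast of 36.0 kcal/mol for the barrier in electronic energy above the minimum at the reactant end of the path at ωB97M-V/def2-TZVP//B3LYP-D3(BJ)/def2-SVP in the gas phase was 2.1 kcal/mol too low.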